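`N#CC[C:8]#[N+:7][S-:4].CC[C:5](C1CC1)=[O:6]>>CC[C@@:5]1(C2CC2)[S:4][N:7]=[C:8](CC#N)[O:6]1`

`[CH:8]#[N+:7][S-:4].CC[C:5](C1CC1)=[O:6]>>CC[C@:5]1(C2CC2)[S:4][N:7]=[CH:8][O:6]1`

The pair shown is made of two reactions of a single class: from left to right as drawn, a 1,3-dipolar cycloaddition of a nitrile sulfide to a carbonyl group each time.

Both members start from one and the same ketone, in which C5 carries an ethyl group and a cyclopropyl ring and is double-bonded to O6. Both join it to a nitrile sulfide, whose chain runs C8, N7, S4, with a triple bond C8-N7, a formal positive charge on N7 and a formal negative charge on S4. In each member the left-hand side is these two molecules, and the right-hand side is one molecule: a five-membered ring of C5, S4, N7, C8 and O6 that bears no formal charge. The right-hand side has two bonds that the left-hand side lacks: C8-O6 forms and S4-C5 forms. No bond is gone outright as drawn: C8-N7 drops to a double bond, and O6-C5 drops to a single bond. The one group that is changed stands on C8: the cyanomethyl member has the cyanomethyl group there, a methylene carrying a cyano group, and the hydrogen member has a hydrogen atom. On the left-hand side that group sits directly on the carbon end of the triple bond; on the right-hand side it sits directly on the ring atom C8, between N7 and O6, so on each side it stands on an atom whose bonds change.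

The level B3LYP-D3(BJ)/def2-SVP and electronic energy are common to the four reaction energies; either member's reaction energy is a difference between the separate, relaxed molecules of the two sides: right-hand side less left-hand side; two reaction energies within 1.0 kcal/mol of each other are too close to call; otherwise the more negative one is named as the lower; the structures of reactants and products were optimised once, in the gas phase, and both media use them. For the reaction energy in the gas phase the calculation returns -35.4 kcal/mol for the cyanomethyl member and -30.9 kcal/mol for the hydrogen member, so that the cyanomethyl member lies 4.5 kcal/mol lower. The cyanomethyl member's reaction energy in a conductor-like polarizable continuum model of acetonitrile amounts to -29.5 kcal/mol, the hydrogen member's to -26.1 kcal/mol; the difference comes to 3.4 kcal/mol, and the lower value belongs to the cyanomethyl member. On paper, the hydrogen member's reaction forwards and the cyanomethyl member's backwards add up to an exchange, whose energy is the hydrogen member's reaction energy less the cyanomethyl member's. As the medium changes, the cyanomethyl member's reaction energy shifts by +5.9 kcal/mol, the hydrogen member's by +4.8 kcal/mol; that takes the difference from +4.5 kcal/mol to +3.4 kcal/mol: a change of 1.1 kcal/mol. For this class the count runs over 38 pairs, which draw on 36 reactions: this change of medium shifts a reaction energy by 4.8 kcal/mol and the difference within a pair by 1.6 kcal/mol, median sizes; in eight pairs out of ten the difference changes by at most 2.8 kcal/mol; a lower member can be named in the gas phase in 31 pairs: in the conductor-like model of acetonitrile the same member is lower in 29, the other in 1, and the call is too close in 1; that count includes this pair. For one more pair from the class, no correction is applied: the difference in the gas phase is taken over in the conductor-like model of acetonitrile, and eight times out of ten that misses by 2.8 kcal/mol or less; in 29 of the 31 ranked pairs the lower member stays the same; for a single reaction energy the median shift is 4.8 kcal/mol, two times the difference's 1.6 kcal/mol or more; whether the continuum model is right in itself, these counts do not say. This pair: a change of 1.1 kcal/mol in the difference, within the 2.8 kcal/mol that covers eight pairs in ten; and the cyanomethyl member keeps the lower reaction energy from the gas phase to the conductor-like model of acetonitrile.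

How often such an estimate holds was counted on some computed cases of the class; for further cases it may hold less often.

With the geometries unchanged, a better level, ωB97M-V/def2-TZVP, gives gas-phase reaction energies of -42.8 kcal/mol for the cyanomethyl member and -37.3 kcal/mol for the hydrogen member.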